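`COc1cccc([C@H:4]([F:6])[CH2:1][SiH2:3]C)c1`

A: C4 carries the fluorine F6 and an aromatic ring with a methoxy group. Its neighbour C1 is a methylene that carries Si3, and Si3 holds a methyl group and two hydrogens. The step as drawn is `COc1cccc([C@H:4]([F:6])[CH2:1][SiH2:3]C)c1>>COc1cccc([CH:4]=[CH2:1])c1.C[SiH2:3][F:6]`.

B: What has to change between those two ends?

A: Si3-F6 forms, while Si3-C1 and C4-F6 break. C1-C4 rises to a double bond. Two molecules leave: the alkene with its methoxy ring, and the silicon fragment now holding F6.

A: The step drawn here, read from left to right, is a four-centre beta-elimination of a 2-substituted ethylsilane.

B: How high is the saddle point on the way there? And is "the barrier" one number, or does it depend on the kind of energy and on where the count begins?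

A: Start with the convention: the level is ωB97M-V/def2-TZVP//B3LYP-D3(BJ)/def2-SVP in the gas phase, the energies are given in electronic energy and a barrier is counted from the reactant at its lowest located minimum, unless something else is named. On that footing the step faces a barrier that comes to 30.8 kcal/mol in electronic energy above the reactant at its lowest located minimum at ωB97M-V/def2-TZVP//B3LYP-D3(BJ)/def2-SVP in the gas phase.

B: What happens to it once zero-point energy enters?

A: The step then has a barrier that comes to 29.2 kcal/mol in electronic energy with zero-point energy above the reactant at its lowest located minimum at ωB97M-V/def2-TZVP//B3LYP-D3(BJ)/def2-SVP in the gas phase.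

B: Enthalpy next?

A: The enthalpy of activation is the enthalpy difference between the saddle point and the reactant. Here the calculation arrives at a barrier that comes to 29.1 kcal/mol in enthalpy above the reactant at its lowest located minimum at ωB97M-V/def2-TZVP//B3LYP-D3(BJ)/def2-SVP in the gas phase.

B: And free energy?

A: The harmonic treatment yields a barrier that comes to 29.0 kcal/mol in free energy (harmonic, 1 atm) above the reactant at its lowest located minimum at ωB97M-V/def2-TZVP//B3LYP-D3(BJ)/def2-SVP in the gas phase.

B: What is the size of that shift, taken at the level used for the geometries?

A: Going from electronic energy to free energy (harmonic, 1 atm) at B3LYP-D3(BJ)/def2-SVP in the gas phase lowers the barrier, counted from the reactant at its lowest located minimum, by 1.8 kcal/mol.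

B: Now treat the low modes differently. Where does the barrier stand?

A: That treatment yields a barrier that comes to 29.1 kcal/mol in free energy (low modes after Grimme, 1 atm) above the reactant at its lowest located minimum at ωB97M-V/def2-TZVP//B3LYP-D3(BJ)/def2-SVP in the gas phase.

B: Change the standard state as well. What comes of each treatment?

A: The harmonic route has a barrier that comes to 29.0 kcal/mol in free energy (harmonic, 1 M) above the reactant at its lowest located minimum at ωB97M-V/def2-TZVP//B3LYP-D3(BJ)/def2-SVP in the gas phase. The other route has a barrier that comes to 29.1 kcal/mol in free energy (low modes after Grimme, 1 M) above the reactant at its lowest located minimum at ωB97M-V/def2-TZVP//B3LYP-D3(BJ)/def2-SVP in the gas phase.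

B: Each of those starts from the reactant at its lowest located minimum. The path itself ends in a minimum on the reactant side, so what does a count from there give?

A: That count brings a barrier that comes to 30.1 kcal/mol in electronic energy above the minimum at the reactant end of the path at ωB97M-V/def2-TZVP//B3LYP-D3(BJ)/def2-SVP in the gas phase.

B: Where does the step lead?

A: The geometry method has a reaction energy of -17.5 kcal/mol in electronic energy between the minima at the two ends of the path at B3LYP-D3(BJ)/def2-SVP in the gas phase.

A: The step shows a reaction energy of -20.6 kcal/mol in electronic energy between the minima at the two ends of the path at ωB97M-V/def2-TZVP//B3LYP-D3(BJ)/def2-SVP in the gas phase.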